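The groups at the reacting atoms can be read straight from the drawing of the step, `C/[N:6]=[C:5](\C(F)F)[O:2][C:3](C)=O>>C[N:6]([C:5](C(F)F)=[O:2])[C:3](C)=O`. As drawn, from left to right, this step is a Mumm rearrangement. In the reactant, `C/[N:6]=[C:5](/[O:2][C:3](C)=O)C(F)F`, N6 carries a methyl group and is joined by a double bond to C5. C5 carries a difluoromethyl group, whose carbon bears two fluorine atoms and one hydrogen, and its third partner is O2. O2 is a bridging oxygen, with a single bond to C5 and a single bond to C3. C3 is the carbonyl carbon of an acetyl group: beyond O2 it bears a methyl group and a doubly bonded oxygen that carries no label. The four reacting atoms thus stand in one open chain, N6, C5, O2, C3, with N6 and C3 at its two ends and no bond between them. The acetyl group is the unit that changes its attachment: it is bound to O2 on the left of the arrow and to N6 on the right. The bond N6-C3 forms and O2-C3 breaks. In the same step C5-O2 rises to a double bond and C5-N6 drops to a single bond. The methyl group on N6, the difluoromethyl group on C5, and the methyl group and carbonyl oxygen on C3 keep their bonds throughout. The product, `C[C:3](=O)[N:6](C)[C:5](=[O:2])C(F)F`, is an imide: what is new in it is the N6-C3 bond, which gives N6 two acyl groups beside its methyl group, and the carbonyl at C5, with O2 as its oxygen. Gas phase, electronic energies, barriers from the reactant at its lowest located minimum; the geometries come from B3LYP-D3(BJ)/def2-SVP. -0.8 kcal/mol: by so much this step's barrier moves from B3LYP-D3(BJ)/def2-SVP, 19.2 kcal/mol, to B3LYP-D3(BJ)/def2-TZVP, 18.4 kcal/mol. For that change the class's median is -0.1 kcal/mol over 110 steps computed alike; eight of ten lie between -0.6 kcal/mol and +0.5 kcal/mol; this step lies under the lower end of that span. A small median move, -0.1 kcal/mol: what counts on a next step of this class computed alike is the allowance, 0.6 kcal/mol around the barrier at B3LYP-D3(BJ)/def2-SVP with the median added: it held in eight of ten or more of these steps. For this step the sum is 19.1 kcal/mol and the barrier at B3LYP-D3(BJ)/def2-TZVP 18.4 kcal/mol: 0.7 kcal/mol apart, outside the allowance; with nothing added the two barriers lie 0.8 kcal/mol apart; this step is one of the 110 steps counted.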